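The case discussed here is a single step between two small molecules, drawn as `C[C:2](C)=[N:6][CH:7](C)C.[NH:8]=[CH2:9]>>C[C:2](C)([N:6]=[C:7](C)C)[CH2:9][NH2:8]`. In one molecule C2 carries two methyl groups and is double-bonded to N6. N6 is singly bonded to C7, and C7 carries two methyl groups of its own and the hydrogen H7. The other molecule has a methylene end, C9, double-bonded to N8, and N8 carries one hydrogen. No other groups are present on either molecule.

Comparing the two sides of the drawing shows what has to happen. Two bonds form, C2-C9 and N8-H7, and one breaks, C7-H7. C2-N6 drops to a single bond, C9-N8 drops to a single bond, and C7-N6 rises to a double bond. As drawn, C2 ends up bearing two methyl groups, N6 and C9, while N8 ends up in a primary amino group with the former H7 as its second hydrogen. The reacting atoms C2, N6, C7, H7, N8 and C9 form a ring of six atoms at the transition state.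

From these structures alone, a forecaster could reason as follows. The forecaster reasoned that attack of C9 would be costly at a carbon flanked by two methyl groups. It expected C2-C9 to be long and weak at the transition state. It reasoned that the lone pair on the neighbouring nitrogen would weaken C7-H7 and that N8 would take up H7 readily. The forecaster expected N8-H7 to change ahead of C2-C9. The forecaster argued that the transition state should lie late, because the transfer would be uneven and the new carbon-carbon bond would form at that substituted centre. The forecaster pictured the changes as coupled through the cycle and expected a path in a single stage. The forecaster thought that breaking a strong carbon-hydrogen bond and the reorganisation around it would make for a costly climb. It expected the small partner and the nitrogen to offset part of that cost, and it guessed a figure for the barrier.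

How high is the climb, where does the transition state lie, and how do the bonds change along the way? For the path that now follows, the level is B3LYP-D3(BJ)/def2-SVP in the gas phase and the energies are given in electronic energy, unless something else is named; a barrier is counted from the complex of the two partners. For the bonds, the bond orders are of Wiberg's kind, in the IAO basis.

Three contacts deserve attention in the molecule: the gap from C2 to C9, and H7 between C7 and N8. At 49% of the stretch of the path in which the bonds change the electronic energy at B3LYP-D3(BJ)/def2-SVP in the gas phase is 27.9 kcal/mol above the complex of the two partners, with C2-C9 at 2.35 Å (bond order 0.14), N8-H7 at 1.55 Å (0.19), C7-H7 at 1.15 Å (0.70).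

The next question is where the transition state lies. The transition state comes at 57% of the stretch of the path in which the bonds change. What does the molecule look like there? At 57% of the stretch of the path in which the bonds change the electronic energy at B3LYP-D3(BJ)/def2-SVP in the gas phase is 33.0 kcal/mol above the complex of the two partners, with C2-C9 at 2.30 Å (bond order 0.29), N8-H7 at 1.28 Å (0.48), C7-H7 at 1.40 Å (0.40). The blind forecast that the transition state would be late does not hold: judged by how far the bond changes have come, the transition state is central. Comparing the bonds at this saddle point, at the transition state, N8-H7 is further along than C2-C9. In the same structure, at the transition state, C7-H7 and N8-H7 are about equally far along.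

The height of this saddle point is the next matter. The climb comes out as a 33.0 kcal/mol barrier in electronic energy above the complex of the two partners at B3LYP-D3(BJ)/def2-SVP in the gas phase, beside a 41.1 kcal/mol barrier in electronic energy above the complex of the two partners at ωB97M-V/def2-TZVP//B3LYP-D3(BJ)/def2-SVP in the gas phase. The blind forecast of 30.0 kcal/mol for the barrier in electronic energy above the complex of the two partners at B3LYP-D3(BJ)/def2-SVP in the gas phase came out 3.0 kcal/mol too low.

And the three bonds that form or break, taken over the whole stretch? C2-C9 is half changed at 66% of the stretch of the path in which the bonds change, N8-H7 is half changed at 57% of that stretch, and C7-H7 is half changed at 56% of that stretch. Now the sequence. The blind forecast that N8-H7 would change before C2-C9 along the path has the numbers leaning in its favour: they put N8-H7 ahead, though not by enough on every measure for a firm call. As for the shape of the path, the forecast that the path would run in one stage holds: along the path the bonds change in one stage.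

The same three contacts are worth one more look, beyond the saddle point. At 97% of the stretch of the path in which the bonds change the electronic energy at B3LYP-D3(BJ)/def2-SVP in the gas phase is 2.3 kcal/mol above the complex of the two partners, with C2-C9 at 1.81 Å (bond order 0.81), N8-H7 at 1.02 Å (0.90), C7-H7 at 2.14 Å (0.02). At 97% of that stretch the path is not yet at its end: the energy there lies 15.9 kcal/mol above the minimum at the product end of the path. The calculation gives a reaction energy of -13.6 kcal/mol in electronic energy between the minima at the two ends of the path at B3LYP-D3(BJ)/def2-SVP in the gas phase.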